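Which bonds between the labelled atoms have to be made and broken in `C[C:6]1(C)[CH:1]=[CH:5][CH:3]=[C:2](C(F)F)[S:9]1>>C[C:6](C)=[CH:1]/[CH:5]=[CH:3]\[C:2](C(F)F)=[S:9]`, and what sits at those atoms?

The step drawn here, read from left to right, is a six-electron ring opening of a 2H-thiopyran, in which the bond from sulfur to the saturated ring carbon breaks, to an open-chain thiocarbonyl compound with a cis middle double bond.

S9-C6 is the one bond that has to be broken, and no pair of atoms that stands apart in the reactant is joined in the product. The reactant is a neutral six-membered ring of one sulfur and five carbon atoms; the product is a neutral open chain. In the reactant, S9 is held by single bonds to C2 and C6. Once S9-C6 is gone, S9 is bonded to C2 alone, and S9-C2 rises to a double bond: this is the thiocarbonyl group of the product, and S9 is one end of the chain. At the other broken end, C6-C1 rises to a double bond. C1-C5 drops to a single bond. C5-C3 rises to a double bond. C3-C2 drops to a single bond. C6 carries two methyl groups, and in the product they stand on the alkene carbon at the far end of the chain from S9. C2 carries a difluoromethyl group, and in the product this group stands on the thiocarbonyl carbon. C1, C5 and C3 each carry one hydrogen atom.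

Both reaction energies are taken between the reactant and the product, each at its lowest located minimum, the reactant side's energy being taken off the product side's; everything here is at B3LYP-D3(BJ)/def2-SVP in the gas phase, the geometries and harmonic frequencies too; throughout this class one molecule becomes another. This step's reaction energy is 11.9 kcal/mol in electronic energy and 10.9 kcal/mol with zero-point energy: a correction of -1.0 kcal/mol. Zero-point energy is what vibrations hold even at absolute zero; the number of molecules stays the same, so no free motion is traded for vibration: the correction comes from vibrations that have grown stiffer or softer. Over 14,077 computed steps of every class in which one molecule becomes another (up to 26 non-hydrogen atoms), the middle one of the corrections is 0.0 kcal/mol; four in five stay between -0.9 kcal/mol and +1.8 kcal/mol; a step of an unknown class can go by its electronic reaction energy alone, give or take 1.8 kcal/mol. -1.0 kcal/mol is the median correction of 290 counted steps of this one class; four in five of them lie from -1.2 kcal/mol to -0.8 kcal/mol; the step told here stands inside that range. On a further step of the class the estimate of the reaction energy with zero-point energy is its electronic reaction energy less 1.0 kcal/mol, give or take 0.2 kcal/mol, that range's farthest reach from its median; it is the correction's spread that the margin measures: how accurate the reaction energy is at this level is another matter. This step by the coarser rule: 11.9 kcal/mol unchanged, against 10.9 kcal/mol from the calculation, a gap of 1.0 kcal/mol, inside that rule's margin of 1.8 kcal/mol. With the class's median, 11.9 kcal/mol less 1.0 kcal/mol, the estimate for this step, 10.9 kcal/mol, meets the computed value to the tenth; the nearer estimate is the class's. With the geometries unchanged, a better level, ωB97M-V/def2-TZVP, gives this step an electronic reaction energy of +19.0 kcal/mol.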